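`FC(F)(F)[C:3]#[N+:7][O-:4].COC[C:6]#[CH:1]`

Two bonds have to be made, C3-C1 and O4-C6, in this reaction: `FC(F)(F)[C:3]#[N+:7][O-:4].COC[C:6]#[CH:1]>>COC[c:6]1[o:4][n:7][c:3](C(F)(F)F)[cH:1]1`. The step drawn here, read from left to right, is a 1,3-dipolar cycloaddition of a nitrile oxide to an alkyne. On the left stands the nitrile oxide, a chain of three atoms, C3, N7 and O4. C3 carries the trifluoromethyl group and is triple-bonded to N7; N7 bears a positive formal charge and is singly bonded to O4, which bears a negative one. Its partner is a terminal alkyne. C1 is the end carbon and carries the alkyne hydrogen; C6 is the inner alkyne carbon and carries a methylene group, whose oxygen bears a methyl group. On the right stands one neutral molecule, an isoxazole, a ring of five atoms in the sequence O4, N7, C3, C1, C6. The new C3-C1 bond links the carbon end of the nitrile oxide to the hydrogen-bearing alkyne carbon. The new O4-C6 bond links the oxygen end to the alkyne carbon with the side chain. No atom leaves its partner: C3-N7 and C1-C6, triple bonds on the left, are ring bonds on the right. In the product the trifluoromethyl group stands on C3, next to N7, and the methoxymethyl group stands on C6, next to O4. By reaction energy is meant the difference between the separate, relaxed molecules of the two sides; one set of geometries, optimised at B3LYP-D3(BJ)/def2-SVP, serves both levels; the comparison is of electronic energies in the gas phase. This step's reaction energy reads -88.8 kcal/mol at B3LYP-D3(BJ)/def2-SVP and -83.0 kcal/mol at B3LYP-D3(BJ)/def2-TZVP: the reaction energy shifts by +5.8 kcal/mol. In this class, with 231 steps counted, the median shift is +6.5 kcal/mol and eight of ten fall between +5.4 kcal/mol and +7.7 kcal/mol; this step is among those counted and lies inside that span. For a further step of this class, add 6.5 kcal/mol to its reaction energy at B3LYP-D3(BJ)/def2-SVP to estimate the one at B3LYP-D3(BJ)/def2-TZVP, allowing 1.2 kcal/mol, that span's farthest reach from its median; that margin is on the change of level alone. For this step the rule yields -88.8 kcal/mol plus 6.5 kcal/mol, that is -82.3 kcal/mol, where B3LYP-D3(BJ)/def2-TZVP gives -83.0 kcal/mol; the two values lie 0.7 kcal/mol apart, inside the margin.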